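`c1(ncccc1)NC(c1ccc(cc1)-c1nn(c2c1c(ncn2)N)[C@H:5]1[N:2]([CH2:4]CC1)[C:3](=[O:6])[C:1]#CC)=O`

A pyrimidine ring bearing an amino group is fused to a pyrazole ring, and this fused pair reaches the rest of the molecule through single bonds at its pyrazole part. A pyrazole carbon holds a benzene ring, and a pyrazole nitrogen holds C5 of a pyrrolidine ring. At the opposite corner of the benzene ring, an amide links a pyridine ring, attached at the carbon beside the pyridine nitrogen. The pyrrolidine nitrogen N2 carries an acyl group: `c1(ncccc1)NC(c1ccc(cc1)-c1nn(c2c1c(ncn2)N)[C@H:5]1[N:2]([CH2:4]CC1)[C:3](=[O:6])[C:1]#CC)=O`. The energies and geometries rest on a neural network potential, OrbMol v2.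

The moving part is C3-N2, the link between the pyrrolidine ring and the acyl carbon C3. That carbon also holds O6 and C1, the inner end of an alkyne capped by a methyl group. What happens here is a turn around the carbon-nitrogen bond of a tertiary amide. N2 has two ring neighbours of different character: C4 is a methylene group, whereas C5 holds a hydrogen and the pyrazole nitrogen, and with it the whole fused ring system and its long aromatic arm.

The drawing leaves several matters open. Which ring carbon faces O6 before the turn, and which after it? How do C4 and C5 pass the carbonyl group on the way? Does N2 keep its bonds in a single plane? Does C3-N2 keep its length, and do C3-C1 and C3-O6 respond? What does the passage cost in energy?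

At the start C4 stands on the side of O6, and at the end C5 does. The dihedral angles follow the turn in detail. At the start the dihedral angle O6-C3-N2-C4 is about 0°, at the transition state 64°, at the end about -175°. The torsion angle O6-C3-N2-C5 is about 180° at the start, -59° in the transition state and about 0° at the end. At the transition state C4 and C5 straddle the carbonyl plane and lean toward O6. At the start the total of the bond angles around N2 is 360°, at the transition state about 335°, at the end 360°.

The bonds at the carbonyl carbon complete the picture of the shape. C3-N2 measures 1.44 Å at the transition state, against 1.36 Å at the start and 1.36 Å at the end. C3-C1 measures 1.45 Å at the transition state, against 1.46 Å at the start and 1.46 Å at the end. C3-O6 moves from 1.22 Å through 1.20 Å in the transition state to 1.22 Å.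

Energies come last. Gas-phase electronic energy is meant, counted from the starting minimum. The path crosses a saddle point 20.3 kcal/mol above the start. The barrier rests on a single starting conformer. The step ends 1.7 kcal/mol above its start. Only one of the two ways over the top was calculated. The same profile gives a barrier of 18.6 kcal/mol for the way back. The potential was fitted to ωB97M-V/def2-TZVPD.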